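The bond to be made in the reaction `C/C(O)=[C:4](/O)[CH:2](N)[C-:9]=[NH2+:5]>>C/C(O)=[C:4](O)\[C:9]([NH2:5])=[CH:2]/N` is C4-C9. The bond to be broken is C4-C2. A class here gathers steps in which the same bonds change; in this step a carbon-carbon bond forms, a carbon-carbon bond breaks, a carbon-carbon single bond becomes a double bond and a carbon-nitrogen double bond becomes a single bond; its fellow members are steps that start from one molecule, from a public data set, recomputed here. The class takes in which changing bonds share an atom and leaves out all else in a structure; in size the members go up to 9 non-hydrogen atoms.

The reactant is one neutral molecule that carries two formal charges as drawn, a negative one on C9 and a positive one on N5. Its chain begins at a methyl group on a carbon that also bears a hydroxyl group. That carbon is doubly bonded to C4, which bears a second hydroxyl group and is singly bonded to C2. C2 bears one hydrogen and an amino group, and it is bonded to C9. C9 has two neighbours as drawn, C2 and N5, and a double bond joins it to N5, which bears two hydrogens. C2 and C9 are neighbours from the outset, and C4 is bonded to C2 alone of the two, so the bond made and the bond broken share C4. C9-N5 drops to a single bond and C9-C2 rises to a double bond. At the saddle point C2, C4 and C9 make up a three-membered ring, and N5 lies outside it. The product carries no formal charges: C4 is now bonded to C9, N5 is an amino group on C9, and C9 is doubly bonded to C2.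

Measured from the minimum at the reactant end of the path, the two barriers share one level, B3LYP-D3(BJ)/def2-SVP, which also gave geometries and harmonic frequencies; the gas counts as ideal, 1 atm, 298.15 K; in this class one molecule passes through the saddle point. Three terms lead from the electronic barrier to the free energy of activation: zero-point energy, thermal enthalpy, and minus the temperature times the entropy, each as a change. This step's barrier is 16.6 kcal/mol in electronic energy and 16.8 kcal/mol in free energy: a correction of +0.2 kcal/mol. +2.0 kcal/mol is the entropy term by itself: translation and nearly all rotation of the single molecule carry through to the saddle point unchanged. 114 steps counted for the class: a median correction of -1.3 kcal/mol, four in five between -2.2 kcal/mol and -0.5 kcal/mol; this step's correction lies over that range. A margin of 0.9 kcal/mol around the electronic barrier less 1.3 kcal/mol took in at least four in five of these steps: keep it for a further step. Here: 15.3 kcal/mol with the median correction, 16.8 kcal/mol by the calculation: 1.5 kcal/mol apart, outside the margin.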